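A: Here is the problem as set. The reaction is `C[C@@H:6]([C:5]#N)[C:9](N)=[O:7]>>C/[CH:6]=[C:9](\N)[O:7][C:5]#N`, one molecule on each side. What are the barrier and the reaction energy of this step? On the convention for the answer: what follows is electronic energy at B3LYP-D3/TZVP in the gas phase wherever nothing else is named, with each barrier counted from the reactant as the data set optimised it on its own.

B: The saddle point and the energies, at B3LYP-D3/TZVP, come from the RGD1 data set, which assigned the saddle point to this reaction with a trained classifier and reports no path followed from it at a DFT level; ours, on the data set's geometries, are the bond orders and charges, at B3LYP-D3(BJ)/def2-SVP.

A: Begin with the drawn structures. In the reactant C6 carries a methyl group, the cyano group through C5, and the amide carbon C9. In the product the cyano carbon sits on the oxygen O7. So C6-C5 breaks and C5-O7 forms. Between the same two drawings C6-C9 rises to a double bond, and C9-O7 drops to a single bond.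

B: Which atoms make up the reacting ring?

A: C5, C6, C9 and O7, a ring of four atoms. There is no second molecule in the drawing.

B: What would one expect for the height of the barrier from the structures alone?

A: The forecaster pictured a tight four-centre arrangement with the cyano carbon bound partly to both termini. It reasoned that such a shape is costly and that the nitrile's pi system would give no real help to a sideways shift, so the barrier should be high. The forecaster thought that the cyano group could carry partial negative charge while it migrates. It reasoned that the amide nitrogen would push electron density toward the oxygen and so ease the new bond. The forecaster also expected an energy cost from giving up the carbonyl for a carbon-carbon double bond and a weaker carbon-oxygen single bond.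

B: And what does the calculation give?

A: The calculation gives an 85.1 kcal/mol barrier in electronic energy at B3LYP-D3/TZVP in the gas phase (above the reactant as the data set optimised it on its own). On the barrier: the blind forecast of 52.0 kcal/mol for the barrier in electronic energy at B3LYP-D3/TZVP in the gas phase (above the reactant as the data set optimised it on its own) was 33.1 kcal/mol too low.

B: Then the energy between the two sides.

A: For that the calculation gives a reaction energy of 44.5 kcal/mol in electronic energy at B3LYP-D3/TZVP in the gas phase (between the molecules of the two sides, each as the data set optimised it on its own). For the back reaction it gives a 40.6 kcal/mol reverse barrier in electronic energy at B3LYP-D3/TZVP in the gas phase (above the product as the data set optimised it on its own).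

B: Now the geometry at the saddle point. What would one expect for the two distances?

A: The forecaster expected the old carbon-carbon bond to be considerably stretched and the new carbon-oxygen bond not yet short. It reasoned that the breaking bond should be the longer of the two, since carbon-carbon bonds are longer than carbon-oxygen bonds.

B: And the computed geometry?

A: The calculation puts C5-O7 at 1.49 Å and C6-C5 at 1.94 Å at the transition state. On the forming bond: the forecast of 2.05 Å for C5-O7 was 0.56 Å too long. On the breaking bond: the forecast of 2.15 Å for C6-C5 was 0.21 Å too long.

B: Lengths are one gauge. How far has each bond changed in bond order?

A: A word on the terms: bond orders are Wiberg bond orders in the IAO basis and charges are IAO charges, at B3LYP-D3(BJ)/def2-SVP on the data set's geometries. The saddle point has C5-O7 with a bond order of 0.78 at the transition state and C6-C5 with a bond order of 0.46. As shares of the change: C5-O7 has made 67% of its change in bond order, and C6-C5 has made 55% of its change in bond order.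

B: What of the two bonds of the amide backbone?

A: There the calculation gives C6-C9 with a bond order of 1.23 and C9-O7 with a bond order of 1.18.

B: Where does that place the transition state?

A: By the calculation, on average the two forming and breaking bonds stand at 61% of their change in bond order, and the transition state is late.

B: Does the migrating carbon carry the negative charge?

A: The calculation finds 0.20 e on C5 at the transition state, with -0.29 e on C6 and -0.32 e on O7.

In short: a barrier of 85.1 kcal/mol in electronic energy at B3LYP-D3/TZVP in the gas phase (above the reactant as the data set optimised it on its own); a reaction energy of 44.5 kcal/mol in electronic energy at B3LYP-D3/TZVP in the gas phase (between the molecules of the two sides, each as the data set optimised it on its own).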